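`C[CH:9](O)[C:7](N)(O)[CH:1]=O`

Four atoms make the ring where everything happens at the saddle point: C1, C7, C9 and H9. Let me walk round it. I start from `C[CH:9](O)[C:7](N)(O)[CH:1]=O`. C7 carries an amino group, a hydroxyl group and the aldehyde carbon C1. Its neighbour C9 carries a methyl group, a hydroxyl group and H9. So H9 sits two carbons away from C1, with C7 in between.

Now the products. One is `C/[C:9](O)=[C:7](/N)O`, the other is `O=[CH2:1]`. The aldehyde carbon leaves with its oxygen and picks up a hydrogen on the way. That fixes the bookkeeping. C7-C1 breaks. C9-H9 breaks. C1-H9 forms. C7-C9 rises to a double bond. Two bonds break, one forms, and the hydrogen crosses the ring from C9 to C1. I commit to that: one step, a four-membered ring of reacting atoms at the transition state, two fragments out.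

What do I want to know next? How high is the barrier? And how does the number differ when other levels are put on the same optimised structures? I leave both open until the energies are in. First the convention, said plainly: the level is B3LYP-D3(BJ)/def2-SVP in the gas phase and the energies are given in electronic energy, unless something else is named; a barrier is counted from the minimum at the reactant end of the path.

The saddle point and the minima on both sides were optimised at that level. Every other level is a single point on those structures. I go through the levels by name, one after another. For the barrier, the barrier in electronic energy above the minimum at the reactant end of the path in the gas phase, always with the saddle point and the minima on both sides as optimised at B3LYP-D3(BJ)/def2-SVP, comes to 43.2 kcal/mol at B3LYP-D3(BJ)/def2-SVP, 43.5 kcal/mol at B3LYP/def2-SVP, 51.0 kcal/mol at M06-2X/def2-TZVP and 49.7 kcal/mol at ωB97M-V/def2-TZVP.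

Next question: what does the step cost or give back between the two end minima? At the geometry's own level I get a reaction energy in electronic energy between the minima at the two ends of the path at B3LYP-D3(BJ)/def2-SVP in the gas phase that comes to 15.8 kcal/mol. The next level yields a reaction energy in electronic energy between the minima at the two ends of the path at B3LYP/def2-SVP//B3LYP-D3(BJ)/def2-SVP in the gas phase that comes to 15.9 kcal/mol. Then comes a reaction energy in electronic energy between the minima at the two ends of the path at M06-2X/def2-TZVP//B3LYP-D3(BJ)/def2-SVP in the gas phase that comes to 19.4 kcal/mol. The remaining level has a reaction energy in electronic energy between the minima at the two ends of the path at ωB97M-V/def2-TZVP//B3LYP-D3(BJ)/def2-SVP in the gas phase that comes to 20.9 kcal/mol.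

Now the shifts of the barrier, same order of levels. To begin, set against B3LYP-D3(BJ)/def2-SVP, B3LYP/def2-SVP//B3LYP-D3(BJ)/def2-SVP moves the barrier, counted from the minimum at the reactant end of the path, by 0.4 kcal/mol, which counts as about the same, both in electronic energy in the gas phase. Then, set against B3LYP-D3(BJ)/def2-SVP, M06-2X/def2-TZVP//B3LYP-D3(BJ)/def2-SVP raises the barrier, counted from the minimum at the reactant end of the path, by 7.9 kcal/mol, both in electronic energy in the gas phase. Finally, set against B3LYP-D3(BJ)/def2-SVP, ωB97M-V/def2-TZVP//B3LYP-D3(BJ)/def2-SVP raises the barrier, counted from the minimum at the reactant end of the path, by 6.6 kcal/mol, both in electronic energy in the gas phase.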